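`C[n:6]1[n:5][n:9][c:1](-c2ccc(-c3cccc([N+](=O)[O-])c3)o2)[n:4]1`

Two bonds have to break in this step: C1-N9 and N6-N5. The reaction as drawn is `C[n:6]1[n:5][n:9][c:1](-c2ccc(-c3cccc([N+](=O)[O-])c3)o2)[n:4]1>>C[N-:6][N+:4]#[C:1]c1ccc(-c2cccc([N+](=O)[O-])c2)o1.[N:5]#[N:9]`. As drawn, from left to right, this step is a loss of dinitrogen from a 2,5-disubstituted tetrazole to a nitrile imine.

Start with the left side, `C[n:6]1[n:5][n:9][c:1](-c2ccc(-c3cccc([N+](=O)[O-])c3)o2)[n:4]1`. The ring is five-membered and holds C1, N4, N6, N5 and N9, in that order around it: C1 is joined to N4 and to N9, N6 is joined to N4 and to N5, and N5 is joined to N9. Four of the five ring atoms are nitrogens, and C1 is the one carbon. N6 bears the methyl group. C1 bears a furan ring, and that ring in turn carries a phenyl ring with a nitro group. Neither the furan ring nor the nitro group holds a bond that changes in the drawing.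

Now the right side. Cutting C1-N9 and N6-N5 takes N5 and N9 out of the ring as a pair, and that pair is `N#N`, with a triple bond as drawn. The remaining atoms make an open chain, `C[N-:6][N+:4]#[C:1]c1ccc(-c2cccc([N+](=O)[O-])c2)o1`: the methyl group on N6, then N4, then C1, which still carries the furan ring. C1-N4 is drawn as a triple bond and N4-N6 as a single bond. N4 has the formal positive charge and N6 the formal negative one, so the molecule as a whole is neutral.

The structures leave open the energy along the way and the place of the transition state. For the numbers that come now, energies are given in electronic energy at B3LYP-D3(BJ)/def2-SVP in the gas phase, unless something else is named, and a barrier is counted from the minimum at the reactant end of the path. By bond order is meant the Wiberg bond order in the IAO basis, by charge the IAO charge. The path runs in one stage. What lengths and bond orders do C1-N9 and N6-N5 have on the climb? 25% into the stretch of the path in which the bonds change, the electronic energy at B3LYP-D3(BJ)/def2-SVP in the gas phase stands at 29.9 kcal/mol above the minimum at the reactant end of the path; C1-N9 is 1.42 Å long (bond order 1.11), N6-N5 is 1.81 Å long (0.76).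

The atoms to look at next are again C1, N9, N6 and N5. Where does the transition state lie? The transition state lies at 54% of the stretch of the path in which the bonds change. Judged by how far the bond changes have come at the transition state, 67% on average (under 40% early, over 60% late), the transition state is late; the per cent of the stretch says where it lies on the way, which is another measure.

How high does the transition state stand? The climb comes out as a 43.9 kcal/mol barrier in electronic energy above the minimum at the reactant end of the path at B3LYP-D3(BJ)/def2-SVP in the gas phase. Beside it stands a 51.9 kcal/mol barrier in electronic energy above the minimum at the reactant end of the path at ωB97M-V/def2-TZVP//B3LYP-D3(BJ)/def2-SVP in the gas phase.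

What is left of C1-N9 and N6-N5 on the descent? 98% into the stretch of the path in which the bonds change, the electronic energy at B3LYP-D3(BJ)/def2-SVP in the gas phase stands at 30.8 kcal/mol above the minimum at the reactant end of the path; C1-N9 is 2.40 Å long (bond order 0.08), N6-N5 is 2.54 Å long (0.08). The point at 98% of that stretch is not the path's end: its energy stands 8.9 kcal/mol above the minimum at the product end of the path. The calculation gives a reaction energy of 21.9 kcal/mol in electronic energy between the minima at the two ends of the path at B3LYP-D3(BJ)/def2-SVP in the gas phase.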